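`Fc1ccc(C[S@H+:4][SiH2-:8])cc1`

Start with the two bonds at stake, everyone: Si8-H4 has to form, and S4-H4 has to break. Here is the reaction as drawn: `Fc1ccc(C[S@H+:4][SiH2-:8])cc1>>Fc1ccc(C[S:4][SiH3:8])cc1`. As drawn, from left to right, this step is a shift of a hydrogen from sulfur to silicon in the Lewis adduct of a silylene with a single thiol molecule, the second half of the insertion into the S-H bond, computed in the gas phase.

Read the left side with me. S4 is bonded to three atoms, namely H4, Si8 and the methylene carbon of the benzyl group, and it is drawn with a plus sign. Si8 is drawn with a minus sign and carries two hydrogens. Now read the right side. S4 has lost its sign and keeps Si8 and the methylene carbon as its two neighbours. Si8 has lost its sign too, and with H4 it now holds three hydrogens. The fluorine-bearing six-membered ring and the methylene link are drawn alike on both sides, so you can leave them aside and keep your eyes on H4, S4 and Si8. One hydrogen moves between two atoms that are bonded to each other on both sides of the arrow.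

Several things stay open, and we take them one at a time, walking from the reactant end to the product end. You need two conventions for that walk. Unless something else is named, an energy here is an electronic energy at B3LYP-D3(BJ)/def2-SVP in the gas phase and a barrier is counted from the minimum at the reactant end of the path. Also, bond orders are Wiberg bond orders in the IAO basis and charges are IAO charges.

Now look at H4. Where does it stand relative to S4 and Si8? Once 11% of the stretch of the path in which the bonds change lies behind, the electronic energy at B3LYP-D3(BJ)/def2-SVP in the gas phase has come to 10.7 kcal/mol above the minimum at the reactant end of the path; Si8-H4 measures 2.18 Å (bond order 0.09), S4-H4 measures 1.37 Å (0.88).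

Where does the transition state lie? The transition state lies at 58% of the stretch of the path in which the bonds change. How far have the bond changes come there? Judged by how far the bond changes have come at the transition state, 55% on average (under 40% early, over 60% late), the transition state is central; the per cent of the stretch says where it lies on the way, which is another measure.

How high is the barrier? The calculation gives a barrier that comes to 15.0 kcal/mol in electronic energy above the minimum at the reactant end of the path at B3LYP-D3(BJ)/def2-SVP in the gas phase. Beside it stands a barrier that comes to 18.7 kcal/mol in electronic energy above the minimum at the reactant end of the path at ωB97M-V/def2-TZVP//B3LYP-D3(BJ)/def2-SVP in the gas phase. The path has a single stage.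

Go on along the path and read Si8-H4 and S4-H4 again. Once 79% of the stretch of the path in which the bonds change lies behind, the electronic energy at B3LYP-D3(BJ)/def2-SVP in the gas phase has come to 12.6 kcal/mol above the minimum at the reactant end of the path; Si8-H4 measures 1.55 Å (bond order 0.75), S4-H4 measures 1.82 Å (0.23). The path goes on beyond the point at 79% of that stretch: the energy there is still 57.3 kcal/mol above the minimum at the product end of the path. The step has a reaction energy that comes to -44.7 kcal/mol in electronic energy between the minima at the two ends of the path at B3LYP-D3(BJ)/def2-SVP in the gas phase.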